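What could the forecaster see, and what stayed hidden? It saw the drawn structures, the bonds that change, and the method to be used. It saw no computed length, no bond order and no energy.

The reactant is `C[C:9](C)([OH:3])[C@H:7](O)[C:8]#N`. C9 carries two methyl groups and the hydroxyl oxygen O3. Its neighbour C7 carries a second hydroxyl group and the cyano carbon C8. The products are `C[C:9](C)=[CH:7]O` and `N#[C:8][OH:3]`. Between these drawings O3-C8 forms, C7-C8 breaks and C9-O3 breaks, and C9-C7 rises to a double bond. The reacting atoms C9, C7, C8 and O3 form a ring of four atoms at the transition state.

How would one reason from that alone? The forecaster reasoned that a four-membered arrangement of this kind should be electronically poorly allowed, and it expected a very high barrier for that reason. It thought that some features would soften the cost. The forecaster argued that C9 could bear cationic character as its bond to oxygen stretches. The forecaster pictured the hydroxyl group on C7 feeding the developing double bond. It reasoned that the cyano carbon could accept a lone pair of O3. The forecaster concluded that C9-O3 should be strongly stretched at the transition state, and that C7-C8 should be stretched considerably too. The forecaster judged the products to lie above the reactant, and with both breaking bonds expected to be long it guessed a late transition state.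

What has to be known before any number can be weighed? Whose numbers they are and how they were obtained.

The RGD1 data set reports no path followed from this saddle point at a DFT level; it assigned the saddle point to this reaction with a trained classifier. The saddle point and the energies are the set's: electronic energies at B3LYP-D3/TZVP in the gas phase, each side as the set optimised it, each molecule on its own. Ours, at B3LYP-D3(BJ)/def2-SVP on the set's geometries, are the bond orders (Wiberg, IAO basis) and the IAO charges.

The first question is how long the bond from the tertiary carbon to its oxygen is at the saddle point. The optimised structure has a C9-O3 distance of 2.00 Å at the transition state. On this bond, the forecast of 2.20 Å for C9-O3 was 0.20 Å too long.

What about the carbon-carbon bond that has to let the cyano group go? Here the geometry shows a C7-C8 distance of 1.57 Å. The forecast of 1.90 Å for C7-C8 was 0.33 Å too long.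

A length alone says nothing on how much bonding remains, and that calls for bond orders. Set side by side, the bond order of C7-C8 at the transition state, 0.83, is larger than that of C9-O3, 0.38. The new bond enters with a bond order of 0.68 for O3-C8 at the transition state.

How far has each bond come between the reactant picture and the product picture? For the two breaking bonds, C9-O3 stands at 60% of its change in bond order at the transition state, and C7-C8 stands at 19% of its change in bond order. For the forming one, O3-C8 stands at 59% of its change in bond order. Over all three, the three forming and breaking bonds have made 46% of their change in bond order on average. As to where that places the saddle point: the blind forecast that the transition state would be late does not hold: this is a central transition state.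

The energies remain. How do the two sides stand to each other? The data set has a 27.0 kcal/mol reaction energy. For the way back there is a 38.0 kcal/mol reverse barrier above the separate products. And how high is the saddle point in the forward direction? The calculation gives a barrier above the reactant that comes to 65.0 kcal/mol. Against that figure, the blind forecast of 90.0 kcal/mol for the barrier was 25.0 kcal/mol too high.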